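Which bonds have to be made and broken in `N/[N:7]=[C:8](\O)[N:2]=[CH2:6]>>N[N:7]1[CH2:6][N:2]=[C:8]1O`? C6-N7 is the new bond, C6-N2 drops to a single bond, C8-N2 rises to a double bond and C8-N7 drops to a single bond. By its class are meant the steps of two public data sets, computed anew, that share its pattern of bonds formed, broken and changed in order between the same elements.

What is the reactant? It is an open chain with no ring in it. The methylene carbon C6 carries two hydrogens and stands at one end, double-bonded to N2. N2 is joined by a single bond to C8. C8 bears a hydroxyl group and is double-bonded to N7, and N7 bears an amino group. The chain therefore holds two carbon-nitrogen double bonds, linked through C8-N2. It is neutral as drawn, with no formal charge on any atom.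

How many molecules take part? One molecule goes in and one comes out, and both structures hold the same atoms. The new bond links two atoms of one chain. At the saddle point the reacting atoms C6, N2, C8 and N7 form a ring of four atoms.

Does any group change its place? None does on the drawing. The hydroxyl group stays on C8, the amino group stays on N7, and C6 keeps both of its hydrogens.

What is new in the product? It has a four-membered ring, closed by C6-N7. N7 now bears three single bonds, one of them to the amino group. C6 is now a methylene carbon between two nitrogens, and C8 now has its double bond to N2.

Barriers from the minimum at the reactant end of the path, in electronic energy, in the gas phase, on geometries optimised at B3LYP-D3(BJ)/def2-SVP. Between B3LYP/def2-SVP and B3LYP-D3(BJ)/def2-SVP this step's barrier moves by +0.1 kcal/mol: from 32.2 kcal/mol to 32.3 kcal/mol. The 33 steps of its class computed alike show -0.2 kcal/mol in the median for that change, eight of ten between -0.5 kcal/mol and +0.1 kcal/mol: this step lies at the upper edge of that span. The class's median move, -0.2 kcal/mol, is small: what counts on a next step of this class computed alike is the allowance: the barrier at B3LYP/def2-SVP with the median added came within 0.3 kcal/mol of the barrier at B3LYP-D3(BJ)/def2-SVP in eight of ten or more of these steps. On this step itself 32.2 kcal/mol with the median added gives 32.0 kcal/mol, 0.3 kcal/mol from the 32.3 kcal/mol at B3LYP-D3(BJ)/def2-SVP: within that allowance; taken as it is, the barrier at B3LYP/def2-SVP misses that at B3LYP-D3(BJ)/def2-SVP by 0.1 kcal/mol; this step is one of the 33 steps counted.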